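Start with what you can read off the drawing, the groups on and next to the reacting atoms: `CC(C)(c1ccc([N+](=O)[O-])cc1)[CH:9]=[O+:6][BH3-:7]>>CC(C)(c1ccc([N+](=O)[O-])cc1)[CH2:9][O:6][BH2:7]`. As drawn, from left to right, this step is a hydride shift from boron to carbon in the Lewis adduct of a borane and a carbonyl compound.

What sits on C9? You find one hydrogen, the doubly bonded O6, and a neighbouring carbon that bears no hydrogen. That neighbour carries two methyl groups and a benzene ring, and the ring has a nitro group para to the point of attachment, drawn with a positive nitrogen and a negative oxygen. So C9 is the carbon of an aldehyde group, and the carbon beside it has four carbon neighbours, counting C9.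

And what sits on O6? It has a formal positive charge and two partners: C9 through a double bond and B7 through a single bond. B7 has a formal negative charge and carries three hydrogens. The drawing gives all three a single bond to B7, and the one that changes partner is called H7 here.

Where are the two ends of the change? They are H7 and C9, which share no bond in the reactant. The chain of bonds between them runs through B7 and O6.

Now read across the arrow. B7-H7 breaks, H7-C9 forms, and C9-O6 drops to a single bond. What is new in the product? C9 now bears two hydrogens, O6 has no formal charge and two single bonds, and B7 has no formal charge and two hydrogens. The two methyl groups, the ring and the nitro group are drawn the same on both sides.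

Gas phase, electronic energies, barriers from the reactant at its lowest located minimum; the geometries come from B3LYP-D3(BJ)/def2-SVP. This step's barrier is 13.1 kcal/mol at M06-2X/def2-TZVP and 13.2 kcal/mol at ωB97M-V/def2-TZVP: it moves by +0.1 kcal/mol. The class's own record, 120 steps computed alike: a median move of 0.0 kcal/mol, eight of ten from -0.3 kcal/mol to +0.4 kcal/mol: this step lies inside that span. Between M06-2X/def2-TZVP and ωB97M-V/def2-TZVP the class's median move is small, 0.0 kcal/mol: on a next step of this class computed alike it is the allowance that counts: 0.4 kcal/mol around the barrier at M06-2X/def2-TZVP with the median added, as in eight of ten or more of these steps. For this step too the sum came within the allowance: 13.1 kcal/mol, 0.1 kcal/mol from its barrier at ωB97M-V/def2-TZVP; without the median added the miss is 0.1 kcal/mol; this step is one of the 120 steps counted.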